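I read the drawing: `c1(Sc2c(-c3ccccc3)nnc([c:8]2)OC[CH:6]=[CH2:5])ccccc1>>c1ccc(cc1)Sc1c(-c2ccccc2)nnc2[c:8]1[C@H:6]([CH2:5])CO2`. C8 carries the radical, in a ring with two adjacent nitrogens. One neighbour of C8 bears the oxygen of the allyl group. The other neighbour bears the phenylthio group. In the allyl group, a methylene links the oxygen to C6, and C5 is the terminal carbon. One bond forms: C6-C8. C5-C6 turns into a single bond. In the product the new ring has five atoms, and the radical sits on C5, outside that ring.

As drawn, the step is an attack of an aryl radical on an allyl group that closes a five-membered ring.

What should this cost? The forecaster reasoned that the ring radical would be very reactive because of the high s character of its orbital. It reasoned that swapping a pi bond for a strong bond between C6 and C8 would release much energy. The forecaster concluded that the transition state would be early. The forecaster thought the main cost would lie in the short tether, which would have to twist the alkene toward C8. The forecaster judged that the forming bond should be long at the saddle point, though it thought the tether would compress that bond somewhat.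

Now I commit to the geometry. The computation yields C6-C8 of length 2.30 Å in the transition state. The forecast of 2.30 Å for C6-C8 turned out right to the printed digit. The product has C6-C8 at 1.52 Å in the path's last minimum.

Next I compare the alkene bond across the three structures. The optimised structures have C5-C6 of length 1.32 Å in the path's first minimum, C5-C6 measuring 1.34 Å at the saddle, and C5-C6 measuring 1.48 Å at the path's product end.

Now I turn to energy.

The geometries and energies come from the neural network potential OrbMol v2.

For the numbers here, values are gas-phase electronic energy, counted from the path's first minimum. How high is the climb? The step faces a barrier of 2.8 kcal/mol. The blind guess of 6.0 kcal/mol for the barrier proved 3.2 kcal/mol too high. Where does the step finish? I find a reaction energy of -33.1 kcal/mol between the two end minima. The path began from one initial conformer. The potential was built to copy ωB97M-V with def2-TZVPD.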